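What sits around the reacting atoms? Let us write the step on the board: `CO[c:8]1o[cH:6][cH:9][cH:2]1.c1cc(C[CH:1]=[O:5])co1>>CO[C@@:8]12O[C@@H:6]([CH:9]=[CH:2]1)[O:5][C@@H:1]2Cc1ccoc1`. In the left molecule, C8 carries a methoxy group and is bonded to the ring oxygen. C6 is the other ring carbon beside that oxygen, and it carries hydrogen. In the right molecule, C1 is the aldehyde carbon, double-bonded to O5, and a methylene group joins C1 to a second furan ring.

The step drawn here, read from left to right, is a hetero-Diels-Alder reaction of a diene with a heterodienophile.

Two bonds form, C8-C1 and C6-O5. C1-O5 drops to a single bond, and so do C8-C2 and C9-C6, while C2-C9 rises to a double bond. We are looking at the exo transition state, where the reacting atoms form a ring of six.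

Now let us think about the height of the climb from the structures alone. The forecaster judged furans to be reluctant dienes and carbonyl groups to be weak dienophiles. The forecaster thought that the methoxy group would help the climb. It reasoned that a path able to carry charge would help as well. These opposing pulls should settle the barrier. For the overall energy, the forecaster expected the two new bonds, one of them a strong carbon-oxygen bond, to release energy. It expected the price of giving up the furan ring and forming the bicyclic product to eat into that gain. The forecaster concluded that the reaction should be exothermic.

Now we need a convention for the numbers. Unless something else is named, an energy here is an electronic energy at ωB97M-V/def2-TZVP on geometries from B3LYP-D3(BJ)/def2-SVP in the gas phase and a barrier is counted from the separated molecules.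

The calculation finds a 24.9 kcal/mol barrier above the separated molecules, in electronic energy at ωB97M-V/def2-TZVP//B3LYP-D3(BJ)/def2-SVP in the gas phase. The blind forecast of 21.0 kcal/mol for the barrier in electronic energy above the separated molecules at ωB97M-V/def2-TZVP//B3LYP-D3(BJ)/def2-SVP in the gas phase turned out 3.9 kcal/mol too low.

That bare electronic energy is where we begin our walk through the kinds of energy. Zero-point energy is the vibrational energy that a molecule keeps even at absolute zero. With that term included, we arrive at a 26.4 kcal/mol barrier above the separated molecules, in electronic energy with zero-point energy at ωB97M-V/def2-TZVP//B3LYP-D3(BJ)/def2-SVP in the gas phase. Moving on to enthalpy, we write down a 25.6 kcal/mol barrier above the separated molecules, in enthalpy at ωB97M-V/def2-TZVP//B3LYP-D3(BJ)/def2-SVP in the gas phase. Free energy comes next, and the board now reads a 39.9 kcal/mol barrier above the separated molecules, in free energy (harmonic, 1 atm) at ωB97M-V/def2-TZVP//B3LYP-D3(BJ)/def2-SVP in the gas phase. Then we turn to the treatment of the low modes, which leaves us with a 40.7 kcal/mol barrier above the separated molecules, in free energy (low modes after Grimme, 1 atm) at ωB97M-V/def2-TZVP//B3LYP-D3(BJ)/def2-SVP in the gas phase. The standard state is our final change, and the harmonic treatment stands at a 38.0 kcal/mol barrier above the separated molecules, in free energy (harmonic, 1 M) at ωB97M-V/def2-TZVP//B3LYP-D3(BJ)/def2-SVP in the gas phase. Its partner on the board is a 38.8 kcal/mol barrier above the separated molecules, in free energy (low modes after Grimme, 1 M) at ωB97M-V/def2-TZVP//B3LYP-D3(BJ)/def2-SVP in the gas phase.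

Where does the step lead? We find a 4.2 kcal/mol reaction energy between the minima at the two ends of the path, in electronic energy at ωB97M-V/def2-TZVP//B3LYP-D3(BJ)/def2-SVP in the gas phase. The geometry level has a 10.7 kcal/mol reaction energy between the minima at the two ends of the path, in electronic energy at B3LYP-D3(BJ)/def2-SVP in the gas phase. We also note a -2.3 kcal/mol reaction energy between the separate, relaxed molecules of the two sides, in electronic energy at ωB97M-V/def2-TZVP//B3LYP-D3(BJ)/def2-SVP in the gas phase. The blind forecast of -9.0 kcal/mol for the reaction energy in electronic energy between the separate, relaxed molecules of the two sides at ωB97M-V/def2-TZVP//B3LYP-D3(BJ)/def2-SVP in the gas phase turned out 6.7 kcal/mol too low.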